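`O=[C:1]=[CH:6]Br.FC(F)(F)[CH:7]=[O:8]>>O=[C:1]1[C@@H:6](Br)[C@H:7](C(F)(F)F)[O:8]1`

`O=[C:1]=[CH:6]F.FC(F)(F)[CH:7]=[O:8]>>O=[C:1]1[C@@H:6](F)[C@H:7](C(F)(F)F)[O:8]1`

One class holds both reactions shown: taken from left to right as drawn, either one is a [2+2] cycloaddition of a ketene with a carbonyl compound to a beta-lactone.

Both reactions share one partner on the left-hand side, the aldehyde whose carbonyl carbon C7 carries a trifluoromethyl group and whose carbonyl oxygen is O8, and both draw the same changes of bonding. The other partner on the left-hand side is a ketene, with C1 as its central carbon and C6 as its terminal carbon, which holds one hydrogen and one halogen atom. In the bromo member that halogen is bromine, in the fluoro member fluorine. The right-hand side of each reaction is one molecule, a beta-lactone, whose ring has four atoms. Two bonds are new there: C6-C7 forms between the ketene's terminal carbon and the aldehyde carbon, and C1-O8 forms between the ketene's central carbon and the aldehyde oxygen. Of the double bonds on the left-hand side, C6-C1 drops to a single bond and C7-O8 drops to a single bond. The one group that is changed is the halogen atom. It sits on C6 on both sides, directly on an atom whose bonds change: in the ketene at the terminal carbon, in the beta-lactone at the ring carbon between C1 and C7.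

Two reaction energies within 1.0 kcal/mol of each other are too close to call; otherwise the more negative one is named as the lower; either member's reaction energy is a difference between the separate, relaxed molecules of the two sides: right-hand side less left-hand side; what is compared throughout is the electronic reaction energy in the gas phase; at neither level is a structure relaxed again: reactants and products stand as optimised at B3LYP-D3(BJ)/def2-SVP.

At B3LYP-D3(BJ)/def2-SVP, -40.7 kcal/mol is computed as the reaction energy of the bromo member, -49.0 kcal/mol as that of the fluoro member; the two differ by 8.3 kcal/mol, with the fluoro member the lower.

The bromo member's reaction energy at B3LYP-D3(BJ)/def2-TZVP amounts to -34.4 kcal/mol, the fluoro member's to -42.3 kcal/mol; the two differ by 7.9 kcal/mol, with the fluoro member the lower.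

On paper, the fluoro member's reaction forwards and the bromo member's backwards add up to an exchange, whose energy is the fluoro member's reaction energy less the bromo member's.

The bromo member's reaction energy shifts by +6.3 kcal/mol between B3LYP-D3(BJ)/def2-SVP and B3LYP-D3(BJ)/def2-TZVP; the fluoro member's shifts by +6.7 kcal/mol; the difference reads -8.3 kcal/mol at B3LYP-D3(BJ)/def2-SVP and -7.9 kcal/mol at B3LYP-D3(BJ)/def2-TZVP and so changes by 0.4 kcal/mol.

In this class, where 461 pairs of 357 reactions are counted, one reaction energy shifts by 6.2 kcal/mol and a pair's difference by 0.4 kcal/mol (median sizes); in eight pairs out of ten the difference changes by 1.1 kcal/mol at most; a lower member is named at B3LYP-D3(BJ)/def2-SVP in 393 pairs; at B3LYP-D3(BJ)/def2-TZVP that member stays lower in 382, gives way in none, and the call is too close in 11; the pairs counted for the class include this pair.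

Looking ahead to the next pair of this class, the difference at B3LYP-D3(BJ)/def2-SVP is kept as the estimate at B3LYP-D3(BJ)/def2-TZVP, with 1.1 kcal/mol either way covering eight cases out of ten; the ranking is kept in 382 of 393 ranked pairs; single reaction energies are shifted at least twice as much, 6.2 kcal/mol against 0.4 kcal/mol in the median; the accuracy of either level is not what these counts test.

Carried over unchanged, this pair's difference would be off by 0.4 kcal/mol, within the 1.1 kcal/mol allowed; and the fluoro member keeps the lower reaction energy from B3LYP-D3(BJ)/def2-SVP to B3LYP-D3(BJ)/def2-TZVP.

How often such an estimate holds was counted on some computed cases of the class; for further cases it may hold less often.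

The reaction energies are better taken from ωB97M-V/def2-TZVP, which on the same geometries gives -40.9 kcal/mol for the bromo member and -49.3 kcal/mol for the fluoro member.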